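Seeing `C=C[N:4]=[N+:8]=[N-:9].c1coc(C[C:1]#[CH:3])n1>>C=C[n:4]1[n:8][n:9][cH:3][c:1]1Cc1ncco1`, one would first expect nothing on either side to help the reaction along. As drawn, from left to right, this step is a 1,3-dipolar cycloaddition of an azide to an alkyne. Partner A is `C=C[N:4]=[N+:8]=[N-:9]`, which bears N4, N8 and N9, and partner B is `[CH:3]#[C:1]Cc1ncco1`, which bears C1 and C3.

Before anything can be estimated, what does the drawing itself say? Partner A carries a vinyl group on N4, with N8 in the middle of the chain and N9 at its end. Partner B holds the triple bond between C1 and C3; C3 bears a hydrogen, and C1 bears a methylene group that leads to an oxazole ring. Two bonds form, N4-C1 and N9-C3. The product holds a second five-membered ring, with three nitrogens in a row.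

What could a reader of the drawing say about the height of the barrier? The forecaster reasoned that the vinyl group would offer no strong push or pull. It reasoned that a saturated carbon would insulate the oxazole ring from the triple bond. The forecaster assumed that neither partner would be strongly polarized. It concluded that the barrier would be that of an unactivated pair.

And the two new bonds? The forecaster mistook N9 for the more nucleophilic end, which in an azide is the substituted nitrogen, N4. It thought C3 the slightly electrophilic end of the alkyne, probably wrongly, as the terminal carbon of an alkyl-substituted alkyne is usually the more nucleophilic end. It expected N9-C3 to be the shorter of the two at the transition state. It expected the pairing of the two substituted atoms, N4 with C1, to stay the longer.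

And the look of the saddle point? The forecaster reasoned that both linear units would need to bend significantly on the way up. It concluded that the transition state would be central.

What has to be known to test all this? A height, two distances and the position of the saddle point on the path. What kind of path is it to begin with? The path runs in one stage. Before any height can be quoted, the terms have to be fixed. Energies are given in electronic energy at ωB97M-V/def2-TZVP//B3LYP-D3(BJ)/def2-SVP in the gas phase and a barrier is counted from the complex of the two partners, unless something else is named. What separates the two ends? The path carries a reaction energy of -67.9 kcal/mol between the minima at the two ends of the path, in electronic energy at ωB97M-V/def2-TZVP//B3LYP-D3(BJ)/def2-SVP in the gas phase. Is one functional enough to trust for the height of the barrier? One set of structures, the saddle point and the minima on both sides as optimised at B3LYP-D3(BJ)/def2-SVP, gives a barrier in electronic energy above the complex of the two partners in the gas phase of 18.3 kcal/mol at B3LYP-D3(BJ)/def2-SVP, 20.8 kcal/mol at B3LYP-D3(BJ)/def2-TZVP, 19.7 kcal/mol at PBE0-D3(BJ)/def2-TZVP, 24.8 kcal/mol at ωB97X-D/def2-TZVP and 23.7 kcal/mol at ωB97M-V/def2-TZVP. The blind forecast of 27.0 kcal/mol for the barrier in electronic energy above the complex of the two partners at ωB97M-V/def2-TZVP//B3LYP-D3(BJ)/def2-SVP in the gas phase lies 3.3 kcal/mol over the calculated value.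

Next comes the geometry, each bond tested by itself. The saddle point has N4-C1 at 2.24 Å at the transition state. The forecast of 2.28 Å for N4-C1 is 0.04 Å longer than the calculated value and counts as a hit. What of the other new bond? The optimised structure has N9-C3 at 2.11 Å. The forecast of 2.14 Å for N9-C3 is 0.03 Å longer than the calculated value and counts as a hit. Side by side, N9-C3 at the transition state, 2.11 Å, is shorter than N4-C1, 2.24 Å. What is the yardstick for these distances? The yardstick is N4-C1 at 1.37 Å at the product end of the path and N9-C3 at 1.36 Å.

A distance is an indirect measure of bonding. What other measure is there? By bond order is meant the Wiberg bond order in the IAO basis, by charge the IAO charge, at B3LYP-D3(BJ)/def2-SVP. The two new contacts show N4-C1 with a bond order of 0.25 at the transition state and N9-C3 with a bond order of 0.33. And the bonds inside the partners? The saddle point has N8-N9 with a bond order of 2.11 and C1-C3 with a bond order of 2.53. Has charge crossed between the partners on the way up? Partner A has taken up 0.05 e of charge at the transition state, and partner B has given up 0.05 e of charge at the transition state. How far along are the two new bonds, then? N4-C1 stands at 21% of its change in bond order at the transition state, and N9-C3 stands at 25% of its change in bond order. On average the two forming bonds stand at 23% of their change in bond order, with a synchronicity of 0.91 at the transition state. That leaves the look of the saddle point. The blind forecast that the transition state would be central does not hold: the saddle point is early.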